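Question: for the cycloaddition `Br[C:1]([CH:2]=[CH2:8])=[CH2:9].O=C/[CH:3]=[CH:6]/C(F)(F)F>>O=C[C@H:3]1[CH2:9][C:1](Br)=[CH:2][CH2:8][C@@H:6]1C(F)(F)F`, which bonds change, and how high is the barrier at each of the levels applied to the same set of optimised structures?

Answer. Two new bonds have to be made: C8-C6 forms and C9-C3 forms. No bond of the drawn structures is broken outright. Within the bromodiene `Br[C:1]([CH:2]=[CH2:8])=[CH2:9]`, C8-C2 drops to a single bond and C1-C9 drops to a single bond, while C2-C1 rises to a double bond. Within the aldehyde `O=C/[CH:3]=[CH:6]/C(F)(F)F`, C6-C3 drops to a single bond. The bromine stays on C1, the aldehyde group stays on C3 and the trifluoromethyl group stays on C6. The product `O=C[C@H:3]1[CH2:9][C:1](Br)=[CH:2][CH2:8][C@@H:6]1C(F)(F)F` is a cyclohexene in which C3 and C6 are neighbouring stereocentres.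

At the saddle point the reacting atoms C1, C2, C8, C6, C3 and C9 form a ring of six atoms; the diene is s-cis and the approach is exo. This saddle point, and the minima on both sides of it, were optimised at B3LYP-D3(BJ)/def2-SVP in the gas phase. Every other level is a single point on those structures.

What remains open is a matter of energy. How high is the barrier at the level of the geometries? What does each of the other three levels give for it? How far does each stand from the geometry's own level, and in which direction?

A convention comes before any value: energies are given in electronic energy at B3LYP-D3(BJ)/def2-SVP in the gas phase, unless something else is named, and a barrier is counted from the separated molecules. For the climb from the two reactants to the exo saddle point the calculation finds a 6.9 kcal/mol barrier in electronic energy above the separated molecules at B3LYP-D3(BJ)/def2-SVP in the gas phase. The single point with the related level yields a 17.4 kcal/mol barrier in electronic energy above the separated molecules at B3LYP/def2-SVP//B3LYP-D3(BJ)/def2-SVP in the gas phase. Next in the list of levels stands a 5.5 kcal/mol barrier in electronic energy above the separated molecules at PBE0-D3(BJ)/def2-SVP//B3LYP-D3(BJ)/def2-SVP in the gas phase. The remaining level returns a 15.6 kcal/mol barrier in electronic energy above the separated molecules at ωB97X-D/def2-TZVP//B3LYP-D3(BJ)/def2-SVP in the gas phase.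

Now the shifts, in the same order of levels. Set against B3LYP-D3(BJ)/def2-SVP, B3LYP/def2-SVP//B3LYP-D3(BJ)/def2-SVP raises the barrier, counted from the separated molecules, by 10.5 kcal/mol, both in electronic energy in the gas phase. Set against B3LYP-D3(BJ)/def2-SVP, PBE0-D3(BJ)/def2-SVP//B3LYP-D3(BJ)/def2-SVP lowers the barrier, counted from the separated molecules, by 1.4 kcal/mol, both in electronic energy in the gas phase. Set against B3LYP-D3(BJ)/def2-SVP, ωB97X-D/def2-TZVP//B3LYP-D3(BJ)/def2-SVP raises the barrier, counted from the separated molecules, by 8.8 kcal/mol, both in electronic energy in the gas phase.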